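Two bonds are at stake in `C[N@+:3](c1ccc(Cl)cc1)([CH2:7][C:2]#[CH:6])[O-:1]>>C[N:3](c1ccc(Cl)cc1)[O:1][CH:6]=[C:2]=[CH2:7]`: C6-O1 has to be made and C7-N3 has to be broken. As drawn, from left to right, this step is a [2,3] shift of propargylamine N-oxides to O-allenyl hydroxylamines.

I read the left side the way I read any starting material. N3 carries a formal plus charge and O1 a formal minus charge. N3 also holds a methyl group, a chlorophenyl ring and the methylene carbon C7, and that methylene leads on to the triple bond between C2 and the terminal carbon C6. On the right side O1 stays on N3 and now holds C6 as well, while C7 has come off the nitrogen and stands as a methylene end. Both formal charges are gone. C2-C7 rises to a double bond, and C6-C2, a triple bond on the left, is a double bond on the right. The three carbons C7, C2 and C6 remain one chain, held through C7 by N3 on the left and through C6 by O1 on the right.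

The barrier I want to read for this step always comes at some level of theory. So how high is it here? And how far does that number differ when the same structures are taken to other levels? What becomes of the reaction energy?

The saddle point and the minima on both sides were optimised at B3LYP-D3(BJ)/def2-SVP. Every other level here is a single point on those same geometries. What follows is electronic energy at B3LYP-D3(BJ)/def2-SVP in the gas phase, with each barrier counted from the reactant at its lowest located minimum, wherever nothing else is named.

The shifts come ahead of the barriers, taken one functional after another and one basis set after another. Starting with the first single point, from B3LYP-D3(BJ)/def2-SVP to B3LYP/6-31G(d)//B3LYP-D3(BJ)/def2-SVP the barrier, counted from the reactant at its lowest located minimum, moves by 1.0 kcal/mol: the two values count as about the same; both barriers are in electronic energy in the gas phase. Next in line, from B3LYP-D3(BJ)/def2-SVP to B3LYP-D3(BJ)/def2-TZVP//B3LYP-D3(BJ)/def2-SVP the barrier, counted from the reactant at its lowest located minimum, rises by 1.4 kcal/mol; both barriers are in electronic energy in the gas phase. Third, from B3LYP-D3(BJ)/def2-SVP to M06-2X/6-31G(d)//B3LYP-D3(BJ)/def2-SVP the barrier, counted from the reactant at its lowest located minimum, rises by 10.3 kcal/mol; both barriers are in electronic energy in the gas phase. Last of the four, from B3LYP-D3(BJ)/def2-SVP to M06-2X/def2-TZVP//B3LYP-D3(BJ)/def2-SVP the barrier, counted from the reactant at its lowest located minimum, rises by 11.3 kcal/mol; both barriers are in electronic energy in the gas phase.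

How high, then, is the step itself, with the geometry's own level at the head and the others in the same order? The barrier in electronic energy above the reactant at its lowest located minimum in the gas phase, always with the saddle point and the minima on both sides as optimised at B3LYP-D3(BJ)/def2-SVP, comes to 12.7 kcal/mol at B3LYP-D3(BJ)/def2-SVP, 13.7 kcal/mol at B3LYP/6-31G(d), 14.1 kcal/mol at B3LYP-D3(BJ)/def2-TZVP, 23.0 kcal/mol at M06-2X/6-31G(d) and 24.0 kcal/mol at M06-2X/def2-TZVP.

The two ends of the step remain to be compared, in that order again. The geometry's own level gives the step a -25.7 kcal/mol reaction energy between the reactant and the product, each at its lowest located minimum, in electronic energy at B3LYP-D3(BJ)/def2-SVP in the gas phase. The first single point has a -26.5 kcal/mol reaction energy between the reactant and the product, each at its lowest located minimum, in electronic energy at B3LYP/6-31G(d)//B3LYP-D3(BJ)/def2-SVP in the gas phase. The second carries a -20.9 kcal/mol reaction energy between the reactant and the product, each at its lowest located minimum, in electronic energy at B3LYP-D3(BJ)/def2-TZVP//B3LYP-D3(BJ)/def2-SVP in the gas phase. With the third comes a -20.9 kcal/mol reaction energy between the reactant and the product, each at its lowest located minimum, in electronic energy at M06-2X/6-31G(d)//B3LYP-D3(BJ)/def2-SVP in the gas phase. The fourth closes the series with a -17.7 kcal/mol reaction energy between the reactant and the product, each at its lowest located minimum, in electronic energy at M06-2X/def2-TZVP//B3LYP-D3(BJ)/def2-SVP in the gas phase.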